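`C=C[C:1]#[N+:9][O-:7].O=C1C=CC(=O)[CH:5]=[C:3]1Br`

The forecaster reasoned that the double bond between C3 and C5 would be strongly electron poor, with a carbonyl group beside each carbon and a bromine on C3.

Which molecules meet, and which bonds are at stake? As drawn, from left to right, this step is a 1,3-dipolar cycloaddition of a nitrile oxide to an alkene. Partner A is `C=C[C:1]#[N+:9][O-:7]`, which bears C1, O7 and N9, and partner B is `O=C1C=CC(=O)[C:3](Br)=[CH:5]1`, which bears C3 and C5. Partner A carries a vinyl group on C1, and in partner B the bromine stands on C3 while C5 bears a hydrogen. Two bonds form, C1-C3 and O7-C5, and the ring they close holds C1, N9, O7, C5 and C3.

Which forming bond should be the shorter one at the saddle point? The forecaster reasoned that bromine would make C5 the more electron-deficient end of the double bond, so that O7 should lead the attack there. It expected C1 and C3 to approach reluctantly, with C3 becoming a quaternary carbon and C1 bringing the vinyl group. The forecaster concluded that O7-C5 would be the shorter forming bond and C1-C3 the longer one.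

How far along should the transition state stand? The forecaster judged it to be central, with appreciable development in both forming bonds.

What should the climb cost? The forecaster reasoned that the free-energy barrier would carry a large entropic cost from tying two molecules together. It expected a partial loss of conjugation to raise the barrier and the polarity match to lower it.

What kind of saddle point does the calculation hold? The optimised structure has a single imaginary frequency of 420i cm-1, and the path runs in one stage. Of the stretching of the two forming bonds in the imaginary mode, C1-C3 makes up 65%.

Now the carbon-carbon contact. The optimised structure places C1-C3 at 2.14 Å at the transition state. The forecast of 2.35 Å for C1-C3 is 0.21 Å longer than the calculated value.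

The carbon-oxygen contact comes next, and the saddle point has O7-C5 at 2.17 Å. The forecast of 2.15 Å for O7-C5 is 0.02 Å shorter than the calculated value and counts as a hit. For scale, the path closes with C1-C3 at 1.52 Å at the product end of the path and O7-C5 at 1.43 Å.

The next question concerns the bonds themselves, and by bond order is meant the Wiberg bond order in the IAO basis, by charge the IAO charge, at B3LYP-D3(BJ)/def2-SVP. At the saddle point the structure carries a bond order of 0.34 for C1-C3 at the transition state and a bond order of 0.28 for O7-C5. Three further bonds take part in the same step, with a bond order of 2.02 for C1-N9, a bond order of 1.46 for C3-C5 and a bond order of 1.40 for N9-O7. On average the two forming bonds stand at 32% of their change in bond order. The blind forecast that the transition state would be central does not hold: this is an early transition state.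

What of the frontier orbitals? The gap from the HOMO of partner B to the LUMO of partner A at B3LYP-D3(BJ)/def2-SVP, 6.2 eV, is larger than the gap from the HOMO of partner A to the LUMO of partner B at B3LYP-D3(BJ)/def2-SVP, 2.9 eV.

That leaves the energies. Barriers are counted from the separated molecules; unless something else is named they are given in free energy (low modes after Grimme, 1 atm), in the gas phase, at M06-2X/def2-TZVP//B3LYP-D3(BJ)/def2-SVP. The overall balance comes first, and the calculation arrives at a reaction energy in free energy (low modes after Grimme, 1 atm) between the separate, relaxed molecules of the two sides at M06-2X/def2-TZVP//B3LYP-D3(BJ)/def2-SVP in the gas phase that comes to -16.4 kcal/mol.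

What does it take to bring the partners into their saddle-point shapes? The electronic distortion energy of partner B at B3LYP-D3(BJ)/def2-SVP in the gas phase, 7.6 kcal/mol, is smaller than that of partner A, 22.1 kcal/mol. The 22.1 kcal/mol of electronic energy to distort partner A, the 7.6 kcal/mol of electronic energy to distort partner B and the electronic interaction energy of -23.2 kcal/mol between them add up to the barrier of 6.5 kcal/mol in electronic energy above the separated molecules at B3LYP-D3(BJ)/def2-SVP in the gas phase.

The last question is the climb in free energy, which comes out as a barrier of 29.5 kcal/mol in free energy (low modes after Grimme, 1 atm) above the separated molecules at M06-2X/def2-TZVP//B3LYP-D3(BJ)/def2-SVP in the gas phase. The blind forecast of 22.0 kcal/mol for the barrier in free energy (low modes after Grimme, 1 atm) above the separated molecules at M06-2X/def2-TZVP//B3LYP-D3(BJ)/def2-SVP in the gas phase lies 7.5 kcal/mol under the calculated value. For steps of this kind the more reliable ωB97M-V/def2-TZVP puts the barrier about 3 kcal/mol lower than M06-2X/def2-TZVP does. For steps of this kind ωB97M-V/def2-TZVP puts the reaction energy about 4 kcal/mol lower than M06-2X/def2-TZVP does, which would make it about -20 kcal/mol in free energy for this step.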